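Let us put the step on the board and take our time with it: `O=[C:5]=[CH:9]/[CH:7]=[C:3](/c1ccc(Br)cc1)[CH:2]=[CH2:6]>>O=[C:5]1[CH2:6][CH:2]=[C:3](c2ccc(Br)cc2)[CH:7]=[CH:9]1`. We read the left side from the oxygen end. C5 carries the oxygen and a double bond to C9, and that pair is the ketene end of the chain. C9 and C7 each carry one hydrogen. C3 carries the para-bromophenyl group, and C2 stands next to it with one hydrogen. C6 is a methylene end, attached to C2.

Now the right side. The product is drawn with a six-membered ring, and that ring holds a ketone. C5-C6 is the new bond. C5-C9 drops to a single bond, and C9-C7 rises to a double bond. C3-C2 rises to a double bond, C7-C3 drops to a single bond, and C2-C6 drops to a single bond. The para-bromophenyl group stays on C3. The step drawn here, read from left to right, is a six-electron ring closure of a dienylketene to a cyclohexa-2,4-dienone.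

So how high is the saddle point between these two ends? And if we keep the geometries and change only the method, what happens to the number we call the barrier? We need to fix our terms before any energy goes up. What follows is electronic energy at ωB97M-V/def2-TZVP on geometries from B3LYP-D3(BJ)/def2-SVP in the gas phase wherever nothing else is named, with each barrier counted from the minimum at the reactant end of the path. Counted that way, the ring closure faces a 10.7 kcal/mol barrier in electronic energy above the minimum at the reactant end of the path at ωB97M-V/def2-TZVP//B3LYP-D3(BJ)/def2-SVP in the gas phase.

Now we hold the structures still and swap the method. The barrier in electronic energy above the minimum at the reactant end of the path in the gas phase, always with the saddle point and the minima on both sides as optimised at B3LYP-D3(BJ)/def2-SVP, comes to 6.8 kcal/mol at B3LYP-D3(BJ)/def2-SVP, 6.5 kcal/mol at B3LYP-D3(BJ)/6-31G(d), 9.6 kcal/mol at M06-2X/6-31G(d), 6.6 kcal/mol at PBE0-D3(BJ)/def2-TZVP and 10.7 kcal/mol at ωB97M-V/def2-TZVP. On a second line of the board, we set these against the level that produced the geometries. In electronic energy in the gas phase, the change from B3LYP-D3(BJ)/def2-SVP to B3LYP-D3(BJ)/6-31G(d)//B3LYP-D3(BJ)/def2-SVP moves the barrier, counted from the minimum at the reactant end of the path, by 0.3 kcal/mol, which counts as about the same. Next on that line, in electronic energy in the gas phase, the change from B3LYP-D3(BJ)/def2-SVP to M06-2X/6-31G(d)//B3LYP-D3(BJ)/def2-SVP raises the barrier, counted from the minimum at the reactant end of the path, by 2.8 kcal/mol. Then, in electronic energy in the gas phase, the change from B3LYP-D3(BJ)/def2-SVP to PBE0-D3(BJ)/def2-TZVP//B3LYP-D3(BJ)/def2-SVP moves the barrier, counted from the minimum at the reactant end of the path, by 0.3 kcal/mol, which counts as about the same.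

Where does the step lead? The closure has a reaction energy of -28.2 kcal/mol in electronic energy between the minima at the two ends of the path at B3LYP-D3(BJ)/def2-SVP in the gas phase. The closure shows a reaction energy of -28.7 kcal/mol in electronic energy between the minima at the two ends of the path at ωB97M-V/def2-TZVP//B3LYP-D3(BJ)/def2-SVP in the gas phase.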